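`C[c:9]1[n:5][n:1][n:4](-c2ccc(Cl)cc2)[n:8]1`

Groups first. The left-hand molecule is a five-membered ring of one carbon and four nitrogens. A methyl group sits on C9. A chlorophenyl group sits on N4. N8 lies between C9 and N4. N5 and N1 form the other link between those two atoms, and they carry no group. Now the step as drawn: `C[c:9]1[n:5][n:1][n:4](-c2ccc(Cl)cc2)[n:8]1>>C[C:9]#[N+:8][N-:4]c1ccc(Cl)cc1.[N:5]#[N:1]`.

The step drawn here, read from left to right, is a loss of dinitrogen from a 2,5-disubstituted tetrazole to a nitrile imine.

I commit to the bonds. C9-N5 breaks. N4-N1 breaks. That frees N5 and N1 as `[N:5]#[N:1]`. C9, N8 and N4 stay joined as `C[C:9]#[N+:8][N-:4]c1ccc(Cl)cc1`, with the methyl group on C9 and the chlorophenyl group on N4. On the right, a triple bond joins N5 and N1, and another joins C9 and N8.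

What height should I picture for this? The forecaster reasoned that breaking up the aromatic ring would cost a great deal. The forecaster expected the new triple bond between N5 and N1 to pay much of that back. It reasoned that the aryl group on N4 would delocalize the negative charge on that nitrogen. It thought the methyl group on C9 would give only weak help to the cationic carbon end. The forecaster concluded that the barrier should be typical for the thermal fragmentation of such rings. The forecaster argued that one stable diatomic and one high-energy dipole would not fully repay the lost ring, so the step should end uphill.

Time for a number. Energies are given in electronic energy at ωB97M-V/def2-TZVP//B3LYP-D3(BJ)/def2-SVP in the gas phase, unless something else is named, and a barrier is counted from the minimum at the reactant end of the path. The calculation finds a barrier in electronic energy above the minimum at the reactant end of the path at ωB97M-V/def2-TZVP//B3LYP-D3(BJ)/def2-SVP in the gas phase that comes to 46.3 kcal/mol. The blind forecast of 37.0 kcal/mol for the barrier in electronic energy above the minimum at the reactant end of the path at ωB97M-V/def2-TZVP//B3LYP-D3(BJ)/def2-SVP in the gas phase was 9.3 kcal/mol too low.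

Does that height depend on the method? I hold the geometries fixed and change only the energy evaluation. On the geometries optimised at B3LYP-D3(BJ)/def2-SVP, the saddle point's and those of the minima on both sides, the barrier in electronic energy above the minimum at the reactant end of the path in the gas phase comes to 38.7 kcal/mol at B3LYP-D3(BJ)/def2-SVP, 37.9 kcal/mol at B3LYP-D3(BJ)/6-31G(d), 49.3 kcal/mol at ωB97X-D/def2-SVP and 46.3 kcal/mol at ωB97M-V/def2-TZVP.

Next I set two of these against the method of the geometry. Going from B3LYP-D3(BJ)/def2-SVP to B3LYP-D3(BJ)/6-31G(d)//B3LYP-D3(BJ)/def2-SVP, in electronic energy in the gas phase, moves the barrier, counted from the minimum at the reactant end of the path, by 0.8 kcal/mol, which counts as about the same. Going from B3LYP-D3(BJ)/def2-SVP to ωB97X-D/def2-SVP//B3LYP-D3(BJ)/def2-SVP, in electronic energy in the gas phase, raises the barrier, counted from the minimum at the reactant end of the path, by 10.6 kcal/mol.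

Last, I surround the molecule with a continuum. Going from the gas phase to a conductor-like polarizable continuum model of acetonitrile at B3LYP-D3(BJ)/def2-SVP, in electronic energy, moves the barrier, counted from the minimum at the reactant end of the path, by 0.8 kcal/mol, which counts as about the same. I change the model and keep the medium. Going from the gas phase to the SMD (solvation model based on density) continuum model of acetonitrile at B3LYP-D3(BJ)/def2-SVP, in electronic energy, raises the barrier, counted from the minimum at the reactant end of the path, by 1.5 kcal/mol. Now I change the medium. Going from the gas phase to a conductor-like polarizable continuum model of toluene at B3LYP-D3(BJ)/def2-SVP, in electronic energy, moves the barrier, counted from the minimum at the reactant end of the path, by 0.5 kcal/mol, which counts as about the same. Once more the model changes. Going from the gas phase to the SMD (solvation model based on density) continuum model of toluene at B3LYP-D3(BJ)/def2-SVP, in electronic energy, raises the barrier, counted from the minimum at the reactant end of the path, by 1.2 kcal/mol.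

Where does the step lead? The step has a reaction energy of 19.8 kcal/mol in electronic energy between the minima at the two ends of the path at ωB97M-V/def2-TZVP//B3LYP-D3(BJ)/def2-SVP in the gas phase. The same two minima show a reaction energy of 18.0 kcal/mol in electronic energy between the minima at the two ends of the path at B3LYP-D3(BJ)/def2-SVP in the gas phase. The blind forecast of 13.0 kcal/mol for the reaction energy in electronic energy between the minima at the two ends of the path at ωB97M-V/def2-TZVP//B3LYP-D3(BJ)/def2-SVP in the gas phase was 6.8 kcal/mol too low.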